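`Fc1cc(F)cc([C:5]2=[CH:2][C@@H:11]3[CH:8]=[CH:9][C@H:6]2[CH2:7][CH2:4]3)c1`

Notes to self, reading this one off the drawing before anything else. C5 carries the difluorophenyl group, whose two fluorines are each meta to the bond to C5. C5 is double-bonded to C2, which carries only a hydrogen. On its other side C5 touches C6, a bridgehead with one hydrogen, and it reaches the second bridgehead, C11, only through C2. Three bridges run between C6 and C11: C5 and C2 on one, C9 and C8 on the second (a plain double bond with only hydrogens on it), and the two methylene carbons C7 and C4 on the third. So the aryl group sits right next to C6 and one atom further from C11.

The step as drawn: `Fc1cc(F)cc([C:5]2=[CH:2][C@@H:11]3[CH:8]=[CH:9][C@H:6]2[CH2:7][CH2:4]3)c1>>Fc1cc(F)cc(-[c:5]2[cH:2][cH:11][cH:8][cH:9][cH:6]2)c1.[CH2:7]=[CH2:4]`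

The step drawn here, read from left to right, is a retro-Diels-Alder loss of an alkene from a bicyclooctadiene to an arene.

Reading the two sides against each other, C11-C4 and C6-C7 break, and C7-C4 rises to a double bond. C7 and C4 leave as the small alkene. The ring bonds C11-C2, C11-C8, C5-C6, C6-C9, C2-C5 and C9-C8 all end up as bonds of one arene ring, and the difluorophenyl group stays on C5.

Now what the forecaster expected from the structures alone. The forecaster reasoned that both bonds to the methylene carbons would break in one transition state. It expected a single stage with no intermediate on the way. The forecaster argued that both bonds would need a lot of stretching and the bridgeheads some flattening before the new ring could develop. It concluded that the transition state should be central. The forecaster thought the barrier should lie below that of the unsubstituted parent, and it guessed a figure for the height.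

The forecaster reasoned that the two breaking bonds should differ. It reasoned, mistakenly, that any radical or charge character at C6 would spread through the double bond between C5 and C2 into the difluorophenyl ring; that ring sits on the middle carbon of this allyl unit, and can take up such character from C11 but not from C6. As part of the same mistake, it assumed that C11 would get no such help from the plain double bond between C8 and C9, though C11, like C6, is in fact allylic to both double bonds. It concluded that C6-C7 should stretch first, with C11-C4 coming behind it in a mildly uneven break.

Now the calculation. The level is B3LYP-D3(BJ)/def2-SVP in the gas phase and the energies are given in electronic energy, unless something else is named; a barrier is counted from the minimum at the reactant end of the path. Also for these notes, by bond order is meant the Wiberg bond order in the IAO basis, by charge the IAO charge.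

Where does the transition state lie on the stretch in which the bonds change, and how long are C11-C4 and C6-C7 at that point?

The transition state comes at 45% of the stretch of the path in which the bonds change. In that structure, look at the two breaking bonds: 45% into the stretch of the path in which the bonds change, the electronic energy at B3LYP-D3(BJ)/def2-SVP in the gas phase stands at 29.3 kcal/mol above the minimum at the reactant end of the path; C11-C4 is 2.12 Å long (bond order 0.46), C6-C7 is 2.08 Å long (0.49).

The climb to this saddle point comes out as a 29.3 kcal/mol barrier in electronic energy above the minimum at the reactant end of the path at B3LYP-D3(BJ)/def2-SVP in the gas phase. Beside it, the calculation has a 35.5 kcal/mol barrier in electronic energy above the minimum at the reactant end of the path at ωB97M-V/def2-TZVP//B3LYP-D3(BJ)/def2-SVP in the gas phase. The blind forecast of 33.0 kcal/mol for the barrier in electronic energy above the minimum at the reactant end of the path at B3LYP-D3(BJ)/def2-SVP in the gas phase came out 3.7 kcal/mol too high.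

On where the saddle point sits, the blind forecast that the transition state would be central holds: judged by how far the bond changes have come, the transition state is central.

And the sequence of the two breaks? The forecast that C6-C7 would change before C11-C4 along the path does not hold: along the path C11-C4 and C6-C7 change together. C11-C4 and C6-C7 are about equally far along at the transition state. C11-C4 reaches half of its change at 43% of the stretch of the path in which the bonds change, and C6-C7 reaches half of its change at 45% of that stretch.

The blind forecast that the path would run in one stage holds: the path runs in one stage.

The next place to look is the far side of the saddle point: how long the same two bonds have become there, and what their bond orders are. 78% into the stretch of the path in which the bonds change, the electronic energy at B3LYP-D3(BJ)/def2-SVP in the gas phase stands at 17.8 kcal/mol above the minimum at the reactant end of the path; C11-C4 is 2.44 Å long (bond order 0.12), C6-C7 is 2.41 Å long (0.13).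

The point at 78% of that stretch is not the path's end: its energy stands 22.6 kcal/mol above the minimum at the product end of the path. Overall the calculation gives a reaction energy of -4.8 kcal/mol in electronic energy between the minima at the two ends of the path at B3LYP-D3(BJ)/def2-SVP in the gas phase.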